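How high is the barrier for this step? Turn to the drawing. `[RhH2+:6]<-1<-2(<-[OH:7]C)(<-[CH2:2]=[CH:4]1[C@@](C)([OH:8])CC[C@]1(C)[C@H]3CC(C=C([C@@]3(CC[C@H]1C)C)C)=O)<-[P:1](CC[P:3]2(C)C)(C)C>>[RhH+:6]<-1([C@H:4]([CH3:2])[C@]([OH:8])(C)CC[C@@]2([C@@H]3[C@](C)(C(=CC(C3)=O)C)CC[C@H]2C)C)(<-[P:3](CC[P:1]1(C)C)(C)C)<-[OH:7]C` The step is a hydride shift from a cationic rhodium dihydride to the end carbon of a bound alkene. At the start Rh6 bears bis(dimethylphosphino)ethane and methanol. Rh6 also carries H6 and an unnamed hydride, and the alkene sits on it side-on through C2 and C4. C2 is the terminal methylene, and C4 bears a carbon with a methyl group and hydroxyl O8, from which a chain leads to a fused ring frame with a ketone. At the start the alkene is already lined up with the bond from Rh6 to H6. Both energies and geometries were taken from a neural network potential, OrbMol v2. The system holds a single positive charge, and no counterion was included. One arrangement of the ligands was computed.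

A forecaster, given a note on the starting form, the drawing and the kind of step but no number, took the metal for a trivalent, cationic, six-coordinate centre whose bonds to hydrogen were hydridic and weak, the more so if H6 lay opposite phosphorus. The compact, electron-rich chelate crowded the metal only modestly, and little reorganisation seemed needed, so a low barrier looked likely. Against this it set the regiochemistry: the metal stayed on internal C4, beside a fully substituted carbinol carbon in a bulky frame, and that congested secondary alkyl seemed likely to weaken the metal-carbon bond, pushing the barrier up a little and trimming the driving force. It allowed that O8 and the bound methanol might hydrogen bond to each other, and that O8 or a nearby hydrogen of the new alkyl might lean towards the vacated site, partly repaying the lost coordination. Trading a pi bond and a metal-hydrogen bond for a carbon-hydrogen bond and a metal-carbon bond normally runs downhill, yet the hindrance and the reduced coordination number tempered that, and it settled on a moderate exothermic change. A low, exothermic step implied a fairly early saddle, with Rh6-H6 only somewhat stretched.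

Now the calculation. OrbMol v2 imitates ωB97M-V/def2-TZVPD; a small network trained at this level on like steps corrected the electronic energies. Take the energies. Barriers count from the starting minimum, as gas-phase electronic energy. The answer to the question is a climb of 3.0 kcal/mol to the saddle point. The path began from one initial conformer. The guess for the barrier, 7.0 kcal/mol, ended up 4.0 kcal/mol too high. The step ends 1.6 kcal/mol below its start, which leaves 4.6 kcal/mol for the reverse step. For end minus start the guess stood at -8.0 kcal/mol, 6.4 kcal/mol too low. In one direction, forward or back, the barrier is near the error of the method. Zero-point energy is missing from the electronic energies, and a hydrogen moves in this step.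

Then the bonds. C2-H6 forms while Rh6-H6 and Rh6-C2 turn into an agostic contact. The drawing leaves it out, but at the end H6 and C2 are still held by Rh6, an agostic contact. Rh6-H6 moves from 1.58 Å through 1.61 Å in the transition state to 1.82 Å. The guess for Rh6-H6 at the transition state, 1.67 Å, lay 0.06 Å too long. C2-H6 is 1.20 Å after the step. No length is given for C2-H6 at the saddle, where the method is less certain. At the saddle point Rh6-C2 comes to 2.24 Å; it is 2.30 Å before the step and 2.31 Å after the step. Rh6-C4 is 2.18 Å in the transition state and 2.09 Å after the step. C4-C2 is 1.42 Å at the saddle, against 1.37 Å before the step and 1.49 Å after the step. Rh6-P1 is 2.37 Å before the step, 2.33 Å at the saddle and 2.24 Å after the step. At the saddle point Rh6-P3 is 2.29 Å; it is 2.25 Å before the step and 2.34 Å after the step. The distance H7···O8 stays at 1.7 Å throughout.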